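The forecaster could see the two structures, the bonds that change, the level and the medium. It could see no number of the calculation. The reaction as drawn is `Cl[C:8]1=[CH:3][C@H:1]([SiH3:4])[CH:6]=[CH:9]1>>Cl[C:8]1=[CH:9][C@@H:6]([SiH3:4])[CH:1]=[CH:3]1`.

What do the drawn structures say? Both hold a ring of five carbons. Going around the ring of the reactant, one meets C1, C3, C8, C9 and C6, and C6 closes back onto C1. The silyl group, with its silicon Si4, stands on C1, and the chlorine stands on C8. In the product the chlorine is still on C8, while the silyl group has moved to C6, the neighbour of C1. So Si4-C1 breaks and Si4-C6 forms. C1-C3 and C9-C8 rise to double bonds, while C6-C9 and C8-C3 drop to single bonds.

The step drawn here, read from left to right, is a [1,5]-sigmatropic shift of a silyl group around a cyclopentadiene ring.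

How high should the barrier be? The forecaster reasoned that a large and electropositive silicon with low-lying empty orbitals would bridge two carbons with ease. It pictured a transition state with silicon partially bound to both C1 and C6. It reasoned that long and weak carbon-silicon bonds would stretch and re-form readily. The forecaster expected the chlorine to ease the barrier slightly through its inductive pull. On the barrier the forecaster would commit to one figure in free energy.

What should the transition state look like? The forecaster argued that the chlorine would stand two bonds from the reacting carbon on either side of the step. It inferred that reactant and product would lie close in energy. The forecaster concluded that such a step should have a central transition state. It expected the breaking and the forming bond to be almost equal in length, each stretched from a normal single bond to a bridging distance.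

So what does the calculation say on the energies? Barriers are counted from the reactant at its lowest located minimum; unless something else is named they are given in free energy (low modes after Grimme, 1 atm), in the gas phase, at ωB97M-V/def2-TZVP//B3LYP-D3(BJ)/def2-SVP. Reactant and product are separated by a reaction energy of 0.0 kcal/mol in free energy (low modes after Grimme, 1 atm) between the separate, relaxed molecules of the two sides at ωB97M-V/def2-TZVP//B3LYP-D3(BJ)/def2-SVP in the gas phase. The climb between them comes out as a barrier in free energy (low modes after Grimme, 1 atm) above the reactant at its lowest located minimum at ωB97M-V/def2-TZVP//B3LYP-D3(BJ)/def2-SVP in the gas phase that comes to 13.4 kcal/mol. The blind forecast of 14.0 kcal/mol for the barrier in free energy (low modes after Grimme, 1 atm) above the reactant at its lowest located minimum at ωB97M-V/def2-TZVP//B3LYP-D3(BJ)/def2-SVP in the gas phase lies 0.6 kcal/mol over the calculated value and counts as a hit.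

How long are the two carbon-silicon bonds? The path opens with Si4-C1 measuring 1.92 Å at the reactant end of the path and closes with Si4-C6 measuring 1.92 Å at the product end of the path. Between these two ends, the optimised saddle point has Si4-C6 measuring 2.16 Å at the transition state. The forecast of 2.25 Å for Si4-C6 is 0.09 Å longer than the calculated value and counts as a hit. The bond to the other ring carbon stands at Si4-C1 measuring 2.16 Å. The forecast of 2.25 Å for Si4-C1 is 0.09 Å longer than the calculated value and counts as a hit.

What kind of saddle point is this? The calculation assigns it a single imaginary frequency of 375i cm-1. Si4-C6 makes up 50% of the stretching of the two forming and breaking bonds in the imaginary mode, and Si4-C1 makes up 50% of the stretching of the two forming and breaking bonds in the imaginary mode. Along the path the bonds change in one stage.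

How is the electron density shared out at that point? The bond orders are of Wiberg's kind, in the IAO basis and the charges are IAO charges, at B3LYP-D3(BJ)/def2-SVP. The silicon goes from 0.65 e on Si4 at the reactant end of the path to 0.68 e on Si4 at the transition state. The carbon it leaves goes from -0.35 e on C1 at the reactant end of the path to -0.24 e on C1 at the transition state. The carbon it reaches goes from -0.15 e on C6 at the reactant end of the path to -0.24 e on C6 at the transition state. Around the ring the computed structure has a bond order of 1.34 for C1-C3 and a bond order of 1.34 for C6-C9. The other pair of ring bonds shows a bond order of 1.41 for C9-C8 and a bond order of 1.41 for C8-C3.

The last question is where the transition state lies between the two ends of the path. The migrating group is held by a bond order of 0.43 for Si4-C6 and a bond order of 0.43 for Si4-C1. Si4-C6 has covered 50% of the way to its product bond order, and Si4-C1 has covered 50% of the way to its product bond order. The two forming and breaking bonds have made 50% of their change in bond order on average, with a synchronicity of 1.00 at the transition state. The blind forecast that the transition state would be central holds: the transition state is central.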